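`CC(C)C[C:7](=[CH2:6])[CH2:2][Se@:8](C)=[O:4]`

An isobutyl group sits on C7, the middle carbon of the allyl part of `CC(C)C[C:7](=[CH2:6])[CH2:2][Se@:8](C)=[O:4]`, and two methylene carbons stand next to it: C2, which is tied to selenium, and C6, the open end of the carbon-carbon double bond to C7. The selenium atom Se8 carries a methyl group and a doubly bonded oxygen, O4, and it is drawn with a defined configuration. The reactant is a selenoxide, and C2 and C6 carry hydrogens and nothing else. In the one step drawn, the C6-O4 bond forms and the C2-Se8 bond breaks. The C6-C7 bond drops to a single bond, C7-C2 rises to a double bond, and Se8-O4 drops to a single bond. At the transition state, O4, C6, C7, C2 and Se8 form a ring of five atoms. What comes out is `CC(C)C[C:7]([CH2:6][O:4][Se:8]C)=[CH2:2]`: C6 now bears the oxygen, Se8 now carries O4 and its methyl group, and C2 is the new methylene end of the double bond.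

33 reactions that we have computed ourselves make up a card (a summary in numbers, counted over reactions of one class) of this reaction's class: each is, as drawn, a [2,3]-sigmatropic rearrangement of an allylic sulfoxide or selenoxide (the Mislow-Evans type); they all start from allyl methyl selenoxide, or an allyl methyl selenoxide with a group on the middle carbon or an (E) group on the far end carbon of the allyl part. The setting: electronic energy, ωB97M-V/def2-TZVP//B3LYP-D3(BJ)/def2-SVP, the gas phase; a barrier is measured from the minimum at the reactant end of the path. With 16.5 kcal/mol as their median, eight of ten of the card's barriers fall between 14.9 kcal/mol and 19.0 kcal/mol. For a member left out, the estimate by the others' median lies 1.3 kcal/mol from its calculated barrier on the mean; it comes within two kcal/mol for 82% of the members. For this reaction the estimate, the median of the other members, is 16.5 kcal/mol. 17.8 kcal/mol is the barrier from this reaction's own calculation. Among the card's barriers this one lies inside the span that holds eight of ten. The estimate came out 1.3 kcal/mol too low, a miss about as large as the card's mean error of 1.3 kcal/mol. At the saddle point, for C6-O4 the card's middle eight tenths run from 2.06 Å to 2.15 Å, the card's estimate is 2.12 Å, the calculated length 2.14 Å; for C2-Se8 the card's middle eight tenths run from 2.42 Å to 2.60 Å, the card's estimate is 2.50 Å, the calculated length 2.51 Å.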